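`O=[C:4]1[C@H:3]2[CH:11]=[CH:10][C@@H:6]([O:2]1)[CH:7]=[CH:9]2>>O=[C:4]=[O:2].[cH:3]1[cH:11][cH:10][cH:6][cH:7][cH:9]1`

`O=[C:4]1[C@@H:3]2[CH:11]=[CH:10][C@H:6]([O:2]1)[CH:7]=[C:9]2c1ccco1>>O=[C:4]=[O:2].c1coc(-[c:9]2[cH:3][cH:11][cH:10][cH:6][cH:7]2)c1`

The pair shown is made of two reactions of a single class: from left to right as drawn, a retro-Diels-Alder loss of carbon dioxide from the bicyclic adduct of a 2-pyrone and an alkyne each time.

Both reactions start from the same ring skeleton and end in carbon dioxide and a benzene ring. On the left-hand side of the hydrogen member and of the 2-furyl member stands one bicyclic molecule: bridgehead carbons C3 and C6 are joined by three bridges, the C4-O2 ester bridge with its carbonyl oxygen on C4, the C11-C10 double bond and the C9-C7 double bond. On the right-hand side stand two molecules. Two bonds are gone, C3-C4 and C6-O2. O2-C4 rises to a double bond in the carbon dioxide. C3-C11, C3-C9, C10-C6 and C6-C7 gain double-bond character, and with C11-C10 and C9-C7 they make up the benzene ring. The one change of group is on C9: the hydrogen member carries hydrogen there, the 2-furyl member a 2-furyl group, attached through the furan carbon next to the furan oxygen. On the left-hand side the group stands on an alkene carbon, directly next to C3, one end of a bond that breaks, with C7 between it and C6. On the right-hand side it stands on the same atom C9, now a benzene carbon.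

Right-hand side less left-hand side, taken between the separate, relaxed molecules of the two sides: that is either member's reaction energy; the same structures, optimised at B3LYP-D3(BJ)/def2-SVP, are used for both kinds of energy, and the harmonic frequencies come from that level; lower means further towards the negative; at 1.0 kcal/mol or less apart, two reaction energies are too close to call; only the kind of energy changes; level and medium stay B3LYP-D3(BJ)/def2-SVP and the gas phase; each free energy is that of ideal gases at 1 atm and 298.15 K; both reactions split one molecule into two; the entropy gained with the new free motion enters only the free energy, with a minus sign.

The reaction energies in electronic energy are -50.0 kcal/mol (the hydrogen member) and -47.1 kcal/mol (the 2-furyl member); the two differ by 2.9 kcal/mol, with the hydrogen member the lower.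

In free energy the reaction energy of the hydrogen member is -61.7 kcal/mol and that of the 2-furyl member -60.6 kcal/mol: a difference of 1.1 kcal/mol, and the hydrogen member lies lower.

Subtracting the hydrogen member's reaction energy from the 2-furyl member's gives the energy of a formal exchange: the 2-furyl member's reaction forwards, the hydrogen member's backwards.

As the kind of energy changes, the hydrogen member's reaction energy shifts by -11.7 kcal/mol, the 2-furyl member's by -13.5 kcal/mol: the difference goes from +2.9 kcal/mol to +1.1 kcal/mol, a change of 1.8 kcal/mol.

From 245 reactions of this class 326 pairs were formed and counted: the median sizes are 13.4 kcal/mol for the shift of a reaction energy and 0.4 kcal/mol for the change of a difference; in eight pairs out of ten the change stays at 0.8 kcal/mol or less; a lower member can be named in electronic energy in 247 pairs: in free energy the same member is lower in 213, the other in none, and the call is too close in 34; that count includes this pair.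

If a further pair from the class is to be judged, the difference in free energy can be put equal to the one in electronic energy, a rule that is off by 0.8 kcal/mol or less eight times out of ten; of the 247 ranked pairs the ranking survives in 213; single reaction energies are shifted at least twice as much, 13.4 kcal/mol against 0.4 kcal/mol in the median; the counts compare one setting with the other and give no verdict on the harmonic treatment.

Carried over unchanged, this pair's difference would be off by 1.8 kcal/mol, outside the 0.8 kcal/mol allowed; the ranking is the same both times: the hydrogen member lies lower in electronic energy and in free energy.

How often such an estimate holds was counted on some computed cases of the class; for further cases it may hold less often.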